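Three bonds have to break and two have to form. In acetonitrile, `[CH3:4][C:7]#[N:10]`, the bond C4-H4 breaks. In propanol, `C[CH2:3][CH2:2][OH:6]`, both O6-H6 and C2-C3 break. The freed hydrogens find new partners: C3-H4 forms, and H6-N10 forms. What is left of the alcohol's oxygen end is formaldehyde, `[CH2:2]=[O:6]`, in which C2-O6 rises to a double bond. The carbon chain that has taken up H4 leaves as ethane, `CC`. The nitrile, with a hydrogen gone from C4 and another arrived on N10, becomes the ketenimine `[CH2:4]=[C:7]=[NH:10]`: C4-C7 rises to a double bond and C7-N10 drops to a double bond. Written out whole, the step is `[CH3:4][C:7]#[N:10].C[CH2:3][CH2:2][OH:6]>>[O:6]=[CH2:2].C[CH3:3].[NH:10]=[C:7]=[CH2:4]`.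

At the saddle point the reacting atoms form a ring of eight atoms, running through the two hydrogens that change hands. The saddle point and the minima on both sides were optimised at B3LYP-D3(BJ)/def2-SVP in the gas phase; the other levels are single points on those geometries.

A bench chemist who reads a barrier in a paper reads a barrier at some level. How high is this one? How does the number differ when the same geometries are handed to another level? What part of it is the dispersion term?

A word on bookkeeping: what follows is electronic energy at B3LYP-D3(BJ)/def2-SVP in the gas phase wherever nothing else is named, with each barrier counted from the separated molecules.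

The shifts come ahead of the barriers. With the dispersion correction taken as an item of its own, at B3LYP-D3(BJ)/def2-SVP, in electronic energy, the D3(BJ) dispersion term lowers the barrier, counted from the separated molecules, by 5.9 kcal/mol. Going on to the other functional and basis set, set against B3LYP-D3(BJ)/def2-SVP, M06-2X/def2-TZVP//B3LYP-D3(BJ)/def2-SVP raises the barrier, counted from the separated molecules, by 9.8 kcal/mol, both in electronic energy in the gas phase.

Now the barriers themselves. The calculation finds that on the geometries optimised at B3LYP-D3(BJ)/def2-SVP, the saddle point's and those of the minima on both sides, the barrier in electronic energy above the separated molecules in the gas phase comes to 79.8 kcal/mol at B3LYP-D3(BJ)/def2-SVP, 85.7 kcal/mol at B3LYP/def2-SVP and 89.6 kcal/mol at M06-2X/def2-TZVP.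

That leaves the energy of the products against the starting pair. Where do formaldehyde, ethane and the ketenimine end up? The geometry's own level returns a reaction energy of 40.8 kcal/mol in electronic energy between the separate, relaxed molecules of the two sides at B3LYP-D3(BJ)/def2-SVP in the gas phase. Leaving the dispersion term off yields a reaction energy of 38.0 kcal/mol in electronic energy between the separate, relaxed molecules of the two sides at B3LYP/def2-SVP//B3LYP-D3(BJ)/def2-SVP in the gas phase. The third level comes out with a reaction energy of 45.1 kcal/mol in electronic energy between the separate, relaxed molecules of the two sides at M06-2X/def2-TZVP//B3LYP-D3(BJ)/def2-SVP in the gas phase.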